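The question: what number is "the barrier" of the step `C[C:6](C)=[N+:5]=[N-:8].CC(C)OC[C:2]#[CH:7]>>CC(C)OC[C:2]1=[CH:7][N:8]=[N:5][C:6]1(C)C`, and what does that number depend on?

Two bonds form, C6-C2 and N8-C7. C6-N5 drops to a single bond, and the triple bond C2-C7 becomes a double bond. The atoms C2, C7, N8, N5 and C6 then stand in a ring of five atoms, with two methyl groups on C6 and the ether side chain on C2. The step drawn here, read from left to right, is a 1,3-dipolar cycloaddition of a diazo compound to an alkyne.

How high is the saddle point between these structures? In which kind of energy is that height given, and from which starting point is it counted? Unless something else is named, barriers are counted from the separated molecules and given in electronic energy, in the gas phase, at ωB97M-V/def2-TZVP//B3LYP-D3(BJ)/def2-SVP. On this footing the calculation gives a 12.1 kcal/mol barrier in electronic energy above the separated molecules at ωB97M-V/def2-TZVP//B3LYP-D3(BJ)/def2-SVP in the gas phase.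

The answer now goes through the kinds of energy in turn. Zero-point energy enters, and the step shows a 13.1 kcal/mol barrier in electronic energy with zero-point energy above the separated molecules at ωB97M-V/def2-TZVP//B3LYP-D3(BJ)/def2-SVP in the gas phase. The enthalpy of activation is the enthalpy of the saddle point minus that of the starting point, so it includes the vibrational, rotational and translational heat terms of both. That kind of energy brings a 12.6 kcal/mol barrier in enthalpy above the separated molecules at ωB97M-V/def2-TZVP//B3LYP-D3(BJ)/def2-SVP in the gas phase. Free energy comes next, with a 24.7 kcal/mol barrier in free energy (harmonic, 1 atm) above the separated molecules at ωB97M-V/def2-TZVP//B3LYP-D3(BJ)/def2-SVP in the gas phase. A different treatment of the low modes brings a 25.9 kcal/mol barrier in free energy (low modes after Grimme, 1 atm) above the separated molecules at ωB97M-V/def2-TZVP//B3LYP-D3(BJ)/def2-SVP in the gas phase. The standard state is the remaining choice, and the calculation has a 22.8 kcal/mol barrier in free energy (harmonic, 1 M) above the separated molecules at ωB97M-V/def2-TZVP//B3LYP-D3(BJ)/def2-SVP in the gas phase. With both of these choices made, the step shows a 24.0 kcal/mol barrier in free energy (low modes after Grimme, 1 M) above the separated molecules at ωB97M-V/def2-TZVP//B3LYP-D3(BJ)/def2-SVP in the gas phase.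

The separated molecules are one starting point. The complex of the two partners, the minimum at the reactant end of the path, is another. This second zero gives a 15.7 kcal/mol barrier in electronic energy above the complex of the two partners at ωB97M-V/def2-TZVP//B3LYP-D3(BJ)/def2-SVP in the gas phase. The free-energy counterpart is an 18.8 kcal/mol barrier in free energy (harmonic, 1 M) above the complex of the two partners at ωB97M-V/def2-TZVP//B3LYP-D3(BJ)/def2-SVP in the gas phase. How far apart do the two zeros lie? Counted from the complex of the two partners the barrier in electronic energy at B3LYP-D3(BJ)/def2-SVP in the gas phase is 4.7 kcal/mol higher than counted from the separated molecules. The depth of the complex is no sharp number here: in a double-zeta basis close partners borrow each other's basis functions, and that lowers both the complex and the transition state by a few kcal/mol against the separated molecules.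

Where does the step lead? The step has a -57.5 kcal/mol reaction energy in electronic energy between the minima at the two ends of the path at ωB97M-V/def2-TZVP//B3LYP-D3(BJ)/def2-SVP in the gas phase. The path also shows a -53.1 kcal/mol reaction energy in electronic energy between the minima at the two ends of the path at B3LYP-D3(BJ)/def2-SVP in the gas phase.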